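I start with the drawing. `CC(=O)N(C)[CH2:5][C:7](=[O:6])[N-:8][Cl:1]>>CC(=O)N(C)[CH2:5][N:8]=[C:7]=[O:6].[Cl-:1]`

I read the left side. N8 carries the negative charge and holds Cl1. C7 sits next to N8 and carries O6 as a carbonyl oxygen. C5 is a methylene carbon between C7 and an amide nitrogen. That nitrogen also bears a methyl group and an acetyl group. The step drawn here, read from left to right, is a Hofmann rearrangement of an N-haloamide anion to an isocyanate and a halide ion.

Now the right side. C5 sits on N8. N8 sits on C7, and C7 still carries O6, with two double bonds drawn on C7. Cl1 stands alone as a chloride ion, and the negative charge is drawn there. N8 bears no formal charge on this side. The acetyl group and the methyl group are drawn the same on both sides.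

I write down the changes. C5-N8 forms. C5-C7 breaks. N8-Cl1 breaks. C7-N8 rises to a double bond. That makes one bond that forms and two that break. C5 trades C7 for N8.

Two things stay open for me: where the transition state lies, and whether the bonds change together. I fix my terms before I read any height. What follows is electronic energy at B3LYP-D3(BJ)/ma-def2-SVP (with p functions on hydrogen) in a conductor-like polarizable continuum model of water wherever nothing else is named, with each barrier counted from the minimum at the reactant end of the path; the geometries were optimised in that medium too. By bond order is meant the Wiberg bond order in the IAO basis, by charge the IAO charge.

The atoms to watch are C5, C7, N8 and Cl1. In the calculation, 25% into the stretch of the path in which the bonds change, the electronic energy at B3LYP-D3(BJ)/ma-def2-SVP (with p functions on hydrogen) in a conductor-like polarizable continuum model of water stands at 11.9 kcal/mol above the minimum at the reactant end of the path; C5-N8 is 2.23 Å long (bond order 0.12), C5-C7 is 1.68 Å long (0.70), N8-Cl1 is 2.30 Å long (0.51).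

Where does the transition state lie? The transition state lies at 33% of the stretch of the path in which the bonds change.

How high is it? The calculation gives a barrier of 13.0 kcal/mol in electronic energy above the minimum at the reactant end of the path at B3LYP-D3(BJ)/ma-def2-SVP (with p functions on hydrogen) in a conductor-like polarizable continuum model of water. Beside it stands a barrier of 21.5 kcal/mol in electronic energy above the minimum at the reactant end of the path at ωB97M-V/def2-TZVP//B3LYP-D3(BJ)/ma-def2-SVP (with p functions on hydrogen) in a conductor-like polarizable continuum model of water.

How far have the three bonds come there? The three forming and breaking bonds have made 40% of their change in bond order at the transition state, on average: by that measure (under 40% early, over 60% late) it is central; where it lies on the way, in per cent of the stretch, is another measure.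

Which stands further along at that point, N8-Cl1 or C5-N8? At the transition state, N8-Cl1 is further along than C5-N8.

Do the bonds change together or one after the other? Along the path N8-Cl1 changes before C5-N8, and along the path C5-C7 changes before C5-N8. Along the path the bonds change in one stage.

I turn to C5-N8 now. On the computed path, 97% into the stretch of the path in which the bonds change, the electronic energy at B3LYP-D3(BJ)/ma-def2-SVP (with p functions on hydrogen) in a conductor-like polarizable continuum model of water stands at 26.9 kcal/mol below the minimum at the reactant end of the path; C5-N8 is 1.53 Å long (bond order 0.85), C5-C7 is 2.16 Å long (0.05), N8-Cl1 is 3.14 Å long (0.01). At 97% of that stretch the path is not yet at its end: the energy there lies 17.7 kcal/mol above the minimum at the product end of the path. The step comes with a reaction energy in electronic energy between the minima at the two ends of the path at B3LYP-D3(BJ)/ma-def2-SVP (with p functions on hydrogen) in a conductor-like polarizable continuum model of water that comes to -44.6 kcal/mol.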